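Let us start with what the forecaster has on the board, and what it lacks. It has the two drawn structures, the list of bonds that change, the method and the medium, and the word that the path in question is the boat. It has no energy, no distance, no bond order. The reactant is `[CH2:3]=[CH:6][CH2:2][O:4][c:11]1[cH:5][cH:8][cH:9]c(OC(C)=O)c1`, an allyl aryl ether with an acetate group elsewhere on the ring, and the product is `[CH2:2]=[CH:6][CH2:3][C@@H:5]1[CH:8]=[CH:9]C(OC(C)=O)=C[C:11]1=[O:4]`. We read the change off the drawing. O4-C2 breaks, and C5-C3 forms at the ring carbon next to C11. C11-O4 rises to a double bond, C2-C6 rises to a double bond, and C6-C3 drops to a single bond. Six of the labelled atoms, namely C5, C11, O4, C2, C6 and C3, make up the ring at the transition state, and C8-C9 lies outside it.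

Now the reasoning from the structures alone. The forecaster pictured a single cyclic passage in which the allyl group moves from oxygen to carbon. It reasoned that the ring gives up its cyclic conjugation and gets only a carbonyl group in return, so the step should cost energy. From that it inferred that the new carbon-carbon bond would be developed to about the same degree as the breaking carbon-oxygen bond, and it concluded that the transition state would be central. On the boat, the forecaster argued that the two three-atom fragments would lie eclipsed over one another, and it thought that this would weaken the cyclic overlap compared with a chair. It expected the forming bond to be stretched somewhat by this, and it expected a penalty on the barrier as well. The acetate group was thought to be close to neutral, with perhaps a slight help to the barrier. The forecaster assumed that the plain allyl group would add no complication. Its barrier would then be a chair-type value for an aryl ether plus the boat penalty.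

We turn to the optimised saddle point, beginning with geometry. For the new bond, the structure shows C5-C3 measuring 2.28 Å at the transition state, on its way to C5-C3 measuring 1.57 Å at the product end of the path. The blind forecast of 2.25 Å for C5-C3 at the transition state came out 0.03 Å too short, which counts as a hit. The ether bond starts with O4-C2 measuring 1.42 Å at the reactant end of the path, and the saddle point has O4-C2 measuring 2.20 Å at the transition state. On that distance, the forecast of 1.95 Å for O4-C2 came out 0.25 Å too short.

Distances are one measure of how far a bond has come, and bond orders are another. A word on definitions: bond orders are Wiberg bond orders in the IAO basis and charges are IAO charges, at B3LYP-D3(BJ)/def2-SVP. In the six-membered ring we find a bond order of 0.33 for C5-C3 at the transition state and a bond order of 0.25 for O4-C2. Counted as progress, C5-C3 has made 35% of its change in bond order, while O4-C2 has made 74% of its change in bond order. By this measure, the two bonds are less evenly developed than the forecaster had guessed. The sequence is stated plainly by the calculation: along the path C5-C3 lags behind O4-C2. The allyl fragment in between carries a bond order of 1.53 for C2-C6 at the transition state and a bond order of 1.43 for C6-C3. On the ring side we read a bond order of 1.46 for C11-O4 and a bond order of 1.17 for C5-C11. The whole set of changing bonds yields a synchronicity of 0.65 at the transition state, and the path has a single stage. What does that make of the position of the saddle point along the path? Here the average is what counts: on average the two forming and breaking bonds stand at 54% of their change in bond order at the transition state. As to where the saddle point sits, the blind forecast that the transition state would be central holds: this is a central transition state.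

Energies come last on our board. The convention: energies are given in enthalpy at ωB97M-V/def2-TZVP//B3LYP-D3(BJ)/def2-SVP in the gas phase, unless something else is named, and a barrier is counted from the reactant at its lowest located minimum. Across the step, the two sides are separated by a reaction energy in enthalpy between the separate, relaxed molecules of the two sides at ωB97M-V/def2-TZVP//B3LYP-D3(BJ)/def2-SVP in the gas phase that comes to 7.6 kcal/mol. For the boat passage itself the calculation arrives at a barrier in enthalpy above the reactant at its lowest located minimum at ωB97M-V/def2-TZVP//B3LYP-D3(BJ)/def2-SVP in the gas phase that comes to 41.7 kcal/mol. Set against this number, the blind forecast of 36.0 kcal/mol for the barrier in enthalpy above the reactant at its lowest located minimum at ωB97M-V/def2-TZVP//B3LYP-D3(BJ)/def2-SVP in the gas phase came out 5.7 kcal/mol too low.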